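A forecaster working blind had the drawn structures, the bonds that change, the level and the medium, and it had no number of the calculation. The step as drawn is `C[C@@H:1]1[CH:2]=[C:6](C(F)F)[CH2:4][C:3](=O)[O:5]1>>C/[CH:1]=[CH:2]/[C:6](C(F)F)=[CH2:4].O=[C:3]=[O:5]`. The step drawn here, read from left to right, is a retro-hetero-Diels-Alder loss of carbon dioxide from a 3,6-dihydro-2-pyranone to a diene. The reactant is a six-membered ring made of O5, C1, C2, C6, C4 and C3. C1 bears the methyl group, C6 bears the difluoromethyl group, and C3 carries the carbonyl oxygen. C2 and C6 share the ring double bond. C4-C3 breaks and C1-O5 breaks. C4-C6 and C2-C1 each rise to a double bond, O5-C3 rises to a double bond in carbon dioxide, and C6-C2 drops to a single bond. What leaves the ring is carbon dioxide, made of C3, O5 and the carbonyl oxygen; C1, C2, C6 and C4 end up as the chain of the diene.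

The forecaster reasoned that the electrons would move in one cyclic array. The methyl group on C1 should stabilise positive character there during the stretch. The forecaster expected C1-O5 to be the longer of the two at the transition state, and it expected C4-C3 to be stretched somewhat less. The forecaster argued that the loss of carbon dioxide would need vigorous heating. The forecaster reasoned that the barrier should be tempered by the gain of a conjugated diene and of carbon dioxide. The forecaster assumed that the difluoromethyl group would not conjugate and would touch the barrier only slightly. The forecaster pictured both bonds as clearly elongated and the ring as largely opened, and it concluded that the transition state should be central.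

The calculation takes up these questions in turn, beginning with the height of the climb. What follows is electronic energy at ωB97X-D/def2-SVP on geometries from B3LYP-D3(BJ)/def2-SVP in the gas phase wherever nothing else is named, with each barrier counted from the reactant at its lowest located minimum. The saddle point has a single imaginary frequency of 438i cm-1, and the path has a single stage. As for the climb to it, on the geometries optimised at B3LYP-D3(BJ)/def2-SVP, the saddle point's and those of the minima on both sides, the barrier in electronic energy above the reactant at its lowest located minimum in the gas phase comes to 37.2 kcal/mol at B3LYP-D3(BJ)/def2-SVP, 44.3 kcal/mol at M06-2X/def2-TZVP, 40.0 kcal/mol at PBE0-D3(BJ)/def2-TZVP, 41.1 kcal/mol at ωB97X-D/6-311+G(d,p) and 44.8 kcal/mol at ωB97X-D/def2-SVP. The blind forecast of 38.0 kcal/mol for the barrier in electronic energy above the reactant at its lowest located minimum at ωB97X-D/def2-SVP//B3LYP-D3(BJ)/def2-SVP in the gas phase was 6.8 kcal/mol too low.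

The surrounding medium is the next question. Going from the gas phase to a conductor-like polarizable continuum model of acetonitrile at B3LYP-D3(BJ)/def2-SVP, in electronic energy, lowers the barrier, counted from the reactant at its lowest located minimum, by 1.6 kcal/mol. Going from the gas phase to a conductor-like polarizable continuum model of toluene at B3LYP-D3(BJ)/def2-SVP, in electronic energy, moves the barrier, counted from the reactant at its lowest located minimum, by 0.8 kcal/mol, which counts as about the same.

Now the geometry of the two breaking bonds, starting with the carbon-carbon bond of the ring. The optimised structures have a C4-C3 distance of 1.52 Å at the reactant end of the path and a C4-C3 distance of 1.76 Å at the transition state. The forecast of 2.05 Å for C4-C3 was 0.29 Å too long. The other breaking bond comes through with a C1-O5 distance of 1.44 Å at the reactant end of the path and a C1-O5 distance of 2.23 Å at the transition state. The forecast of 2.15 Å for C1-O5 was 0.08 Å too short, which counts as a hit.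

For the state of each bond at the saddle point, by bond order is meant the Wiberg bond order in the IAO basis, by charge the IAO charge, at B3LYP-D3(BJ)/def2-SVP. The two breaking bonds show C4-C3 with a bond order of 0.63 at the transition state and C1-O5 with a bond order of 0.25. The bonds of the emerging diene and of carbon dioxide carry C4-C6 with a bond order of 1.26, C2-C1 with a bond order of 1.43 and O5-C3 with a bond order of 1.51. The link between the two new diene bonds stands with C6-C2 with a bond order of 1.43. The motion across the saddle point has its own measure: of the stretching of the two breaking bonds in the imaginary mode, C4-C3 makes up 63%. The two breaks carry a synchronicity of 0.65 at the transition state. C4-C3 stands at 35% of its change in bond order at the transition state, and C1-O5 stands at 73% of its change in bond order. On average the two breaking bonds stand at 54% of their change in bond order. On the overall look of the saddle point, the blind forecast that the transition state would be central holds: the saddle point is central.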